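Look at this step with me: `COc1ccc([C:3]#[N+:6][O-:7])cc1.C[C:2]#[C:1]Br>>COc1ccc(-[c:3]2[n:6][o:7][c:2](C)[c:1]2Br)cc1`. The forecaster thought that both reacting molecules looked rather unactivated.

The step drawn here, read from left to right, is a 1,3-dipolar cycloaddition of a nitrile oxide to an alkyne. Partner A is `COc1ccc([C:3]#[N+:6][O-:7])cc1`, which bears C3, N6 and O7, and partner B is `C[C:2]#[C:1]Br`, which bears C1 and C2.

What can you read off the drawing? C3 carries the methoxyphenyl ring and is joined to N6 by a triple bond. N6 bears the formal positive charge and O7 the formal negative one. On the other side, C1 carries the bromine, C2 carries the methyl group, and a triple bond joins them. Two bonds form, C3-C1 and O7-C2, so a five-membered ring closes through C3, N6, O7, C2 and C1. In the product, that ring bears the methoxyphenyl ring on C3, the bromine on C1 and the methyl group on C2.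

How would somebody holding only these structures reason from here? The forecaster reasoned that the methoxy group should make partner A slightly more electron-rich, and mistakenly took that to mean less reactive toward an electron-poor partner, when it normally means more reactive toward such a partner. It reasoned that the bromine and the methyl group would do little to polarise partner B. The forecaster thought that the rod-like shapes of both partners would build up little tension. The forecaster reasoned that the complex would already have paid for the lost translational and rotational freedom. The forecaster guessed a value for the free-energy barrier on those grounds.

And the new bonds? The forecaster mistook the carbon end of the dipole for its more nucleophilic terminus, which in a nitrile oxide is the oxygen, and reasoned that the carbon end should have the better overlap. It argued that the bromine on C1 should stabilise developing negative character there. It expected C3-C1 to be the shorter of the two new bonds at the transition state, and it expected O7-C2 to be the longer. The forecaster assumed an exothermic ring closure. It expected both distances to stay far from their final values, and it expected the triple bonds to remain largely intact. The forecaster concluded that the transition state should be early.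

Now for the calculation. The level is ωB97M-V/def2-TZVP//B3LYP-D3(BJ)/def2-SVP in the gas phase, the energies are given in free energy (harmonic, 1 M) and a barrier is counted from the complex of the two partners, unless something else is named. How many stages does the path have? The path has a single stage.

What does the climb cost each partner? The 16.1 kcal/mol of electronic energy to distort partner A, the 9.7 kcal/mol of electronic energy to distort partner B and the electronic interaction energy of -14.3 kcal/mol between them add up to the barrier of 11.5 kcal/mol in electronic energy above the separated molecules at B3LYP-D3(BJ)/def2-SVP in the gas phase. Which height belongs to the step counted from its complex? The calculation arrives at a 22.4 kcal/mol barrier above the complex of the two partners, in free energy (harmonic, 1 M) at ωB97M-V/def2-TZVP//B3LYP-D3(BJ)/def2-SVP in the gas phase. The blind forecast of 21.5 kcal/mol for the barrier in free energy (harmonic, 1 M) above the complex of the two partners at ωB97M-V/def2-TZVP//B3LYP-D3(BJ)/def2-SVP in the gas phase lies 0.9 kcal/mol under the calculated value and counts as a hit.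

And the whole step, from end to end? Here you have a -74.3 kcal/mol reaction energy between the minima at the two ends of the path, in free energy (harmonic, 1 M) at ωB97M-V/def2-TZVP//B3LYP-D3(BJ)/def2-SVP in the gas phase.

Turn now to the geometry of the saddle point. The optimised structure has a C3-C1 distance of 2.28 Å at the transition state. The forecast of 2.18 Å for C3-C1 is 0.10 Å shorter than the calculated value and counts as a hit. For the other new bond you find an O7-C2 distance of 2.30 Å. The forecast of 2.36 Å for O7-C2 is 0.06 Å longer than the calculated value and counts as a hit. Compare the finished ring, which has a C3-C1 distance of 1.44 Å at the product end of the path and an O7-C2 distance of 1.34 Å.

One note on terms for what comes next: the charges are IAO charges and the bond orders are of Wiberg's kind, in the IAO basis, at B3LYP-D3(BJ)/def2-SVP. The two new bonds stand at a C3-C1 bond order of 0.24 at the transition state and an O7-C2 bond order of 0.19. Inside partner A you see an N6-O7 bond order of 1.40 and a C3-N6 bond order of 2.10. Inside partner B you see a C1-C2 bond order of 2.52.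

How far have the new bonds come? C3-C1 has made 20% of its change in bond order, and O7-C2 has made 17% of its change in bond order. The two forming bonds have made 18% of their change in bond order on average.

So where on the path does the saddle point stand? The blind forecast that the transition state would be early holds: this is an early transition state.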